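Student: In this diene, which bonds change, how do they change along the path, and how high is the barrier?

Start with the drawing of the reactant, `Oc1ccc([C@H:7]([CH2:5][CH:1]=[CH2:3])[CH:8]=[CH2:9])cc1`. C7 is the carbon to look at. It carries a hydrogen, the para-hydroxyphenyl ring, the vinyl group made of C8 and C9, and the methylene C5. C5 leads on to the second alkene, made of C1 and C3. The hydroxyl group sits at the opposite end of the benzene ring from C7. Now compare the product, `Oc1ccc(/[CH:7]=[CH:8]\[CH2:9][CH2:3][CH:1]=[CH2:5])cc1`. C5-C7 breaks. C3-C9 forms, which joins the two methylene ends of the alkenes. C1-C5 rises to a double bond, C7-C8 rises to a double bond, C3-C1 drops to a single bond, and C8-C9 drops to a single bond. In the transition state the reacting atoms C3, C1, C5, C7, C8 and C9 form a ring of six atoms, and its shape is a chair.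

What would one expect from the structures alone? A forecaster who saw no number reasoned that the aryl group on C7 should stabilise developing radical or allylic character on that carbon. It reasoned that cleavage of C5-C7 would therefore run ahead of the closing of C3-C9. The forecaster thought that conjugation of the new C7-C8 double bond with the benzene ring would pull the transition state toward the reactant side. It thought as well that the pseudoaxial seat of the ring in the chair would cancel part of that pull, so that a central transition state was expected. For the barrier, the forecaster argued that the aryl group should bring the value of an unsubstituted diene down, and that the pseudoaxial placement should give some of that back. The path was expected to run smoothly in one stage, with one transition state.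

Now walk along the computed path. Two conventions come in beforehand. For energies, unless something else is named, an energy here is an electronic energy at B3LYP-D3(BJ)/def2-SVP in the gas phase, and a barrier is counted from the minimum at the reactant end of the path. For the bonds, the bond orders are of Wiberg's kind, in the IAO basis.

Look at the two sigma bonds near the reactant end of the stretch: 3% into the stretch of the path in which the bonds change, the electronic energy at B3LYP-D3(BJ)/def2-SVP in the gas phase stands at 12.3 kcal/mol above the minimum at the reactant end of the path; C3-C9 is 2.65 Å long (bond order 0.05), C5-C7 is 1.61 Å long (0.91).

The top of the path comes next. There the calculation finds a barrier in electronic energy above the minimum at the reactant end of the path at B3LYP-D3(BJ)/def2-SVP in the gas phase that comes to 31.5 kcal/mol. On the same geometries, a second method yields a barrier in electronic energy above the minimum at the reactant end of the path at ωB97M-V/def2-TZVP//B3LYP-D3(BJ)/def2-SVP in the gas phase that comes to 38.6 kcal/mol. As for the height, the blind forecast of 31.0 kcal/mol for the barrier in electronic energy above the minimum at the reactant end of the path at B3LYP-D3(BJ)/def2-SVP in the gas phase lies 0.5 kcal/mol under the calculated value and counts as a hit. Concerning the place of the saddle point, the blind forecast that the transition state would be central holds: judged by how far the bond changes have come, the transition state is central.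

Beyond the top, keep your eye on the same two carbon-carbon distances: 76% into the stretch of the path in which the bonds change, the electronic energy at B3LYP-D3(BJ)/def2-SVP in the gas phase stands at 22.0 kcal/mol above the minimum at the reactant end of the path; C3-C9 is 1.86 Å long (bond order 0.77), C5-C7 is 2.40 Å long (0.14).

Two questions remain, the course of the path and the sequence of the bonds. The blind forecast that the path would run in one stage holds: along the path the bonds change in one stage. On the sequence: the forecast that C5-C7 would change before C3-C9 along the path stays open: the calculation does not settle it.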